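A: The forecaster could see the structures, the bonds that change, the level, the medium and what was asked. It could see no number of the calculation. The reaction as drawn is `CC(C)Cc1cc[c:7](-[c:6]2[n:5][o:3][c:1](=O)[o:4]2)o1>>CC(C)Cc1cc[c:7]([N:5]=[C:6]=[O:4])o1.O=[C:1]=[O:3]`.

B: What kind of step is that?

A: As drawn, from left to right, this step is a loss of carbon dioxide from a dioxazolone to an isocyanate (the Lossen type).

B: Read the drawing for me, before anything else.

A: The reactant holds a five-membered ring joined to a furan ring. The five-membered ring runs through C6, N5, O3, C1 and O4. C1 carries a carbonyl oxygen, and C6 is joined to the furan carbon C7. Three bonds break, C7-C6, N5-O3 and C1-O4, and one forms, C7-N5. C1 and O3 leave as carbon dioxide. C6 ends doubly bonded to N5 and to O4, and the furan now sits on N5.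

B: How did the forecaster picture that happening?

A: The forecaster reasoned that the weak N5-O3 bond would be the trigger. It reasoned that breaking C1-O4 would be coupled to that cleavage. The forecaster pictured C7 sliding from C6 to N5 as electron density collapsed onto N5.

B: And the height of the climb?

A: The forecaster thought the electron-rich furyl carbon would migrate readily toward an electron-poor nitrogen. It reasoned that this good migrating group should lower the barrier somewhat. It expected a step that needs heating but no forcing conditions, and it guessed a single figure on those grounds.

B: What look did it give the transition state?

A: The forecaster reasoned that release of carbon dioxide should make the step strongly favorable. It inferred that the saddle point should come before much of the migration. It expected a transition state that would be early. It expected C7-C6 to be stretched only modestly from its normal length. It also expected the C7-N5 contact to be still long.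

B: Now the calculation. Take the bond that the furan leaves.

A: The calculation opens with C7-C6 measuring 1.44 Å at the reactant end of the path. The optimised transition state has C7-C6 measuring 1.49 Å at the transition state. The forecast of 1.62 Å for C7-C6 came out 0.13 Å too long, which counts as a hit.

B: And the bond that the furan is heading for?

A: The computed product has C7-N5 measuring 1.36 Å at the product end of the path. The transition state has C7-N5 measuring 2.07 Å at the transition state. The forecast of 2.25 Å for C7-N5 came out 0.18 Å too long.

B: What has become of the two ring bonds that go with carbon dioxide?

A: The drawn ring has N5-O3 measuring 1.41 Å at the reactant end of the path and C1-O4 measuring 1.38 Å. The saddle structure, computed, has N5-O3 measuring 1.95 Å at the transition state and C1-O4 measuring 1.96 Å.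

B: How high is that structure, then?

A: Unless something else is named, an energy here is a free energy (low modes after Grimme, 1 M) at PBE0-D3(BJ)/def2-SVP on geometries from B3LYP-D3(BJ)/def2-SVP in the gas phase and a barrier is counted from the minimum at the reactant end of the path. The climb comes out as a barrier of 42.3 kcal/mol at PBE0-D3(BJ)/def2-SVP//B3LYP-D3(BJ)/def2-SVP in the gas phase, in free energy (low modes after Grimme, 1 M), above the minimum at the reactant end of the path. The blind forecast of 30.0 kcal/mol for the barrier in free energy (low modes after Grimme, 1 M) above the minimum at the reactant end of the path at PBE0-D3(BJ)/def2-SVP//B3LYP-D3(BJ)/def2-SVP in the gas phase came out 12.3 kcal/mol too low.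

B: And the step as a whole?

A: The full step carries a -45.9 kcal/mol reaction energy at PBE0-D3(BJ)/def2-SVP//B3LYP-D3(BJ)/def2-SVP in the gas phase, in free energy (low modes after Grimme, 1 M), between the minima at the two ends of the path.

B: Then the electrons. Which bonds have moved, and how far?

A: The bond orders are of Wiberg's kind, in the IAO basis and the charges are IAO charges, at B3LYP-D3(BJ)/def2-SVP. In the ring, the calculation has a bond order of 0.35 for N5-O3 at the transition state and a bond order of 0.30 for C1-O4. The same structure has a bond order of 1.43 for C6-O4 and a bond order of 1.62 for O3-C1.

B: Do the two oxygens of the ring show it in their charges?

A: The reactant has O4 with a charge of -0.29 e at the reactant end of the path and O3 with a charge of -0.21 e. The transition state has O4 with a charge of -0.44 e at the transition state and O3 with a charge of -0.33 e.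

B: What about the sequence along the path?

A: The path has a single stage. Along the path C1-O4 and N5-O3 change together. Along the path C7-C6 lags behind N5-O3.

B: Put percentages on it.

A: N5-O3 has made 65% of its change in bond order at the transition state, and C1-O4 has made 69% of its change in bond order. C7-N5 has made 19% of its change in bond order, and C7-C6 has made 18% of its change in bond order. The four forming and breaking bonds have made 43% of their change in bond order on average. The blind forecast that the transition state would be early does not hold: this is a central transition state.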